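Two substituents stand beside the reacting atoms in `ClC(Cl)(Cl)[C:4]([O:9][C@H:2](c1ccoc1)[CH:6]=[CH2:7])=[NH:5]>>ClC(Cl)(Cl)[C:4](=[O:9])[NH:5][CH2:7]/[CH:6]=[CH:2]/c1ccoc1`. C2, which holds O9, also carries a furan ring and the vinyl group made of C6 and C7; C4, which joins O9 to N5, carries the trichloromethyl group. C7 is a terminal methylene, and N5 bears one hydrogen on each side of the arrow. As drawn, from left to right, this step is a [3,3]-sigmatropic rearrangement of an allylic imidate to an amide (the Overman type).

Reading the two sides against each other, N5-C7 forms and O9-C2 breaks. C4-O9 rises to a double bond, N5-C4 drops to a single bond, C2-C6 rises to a double bond, and C6-C7 drops to a single bond. The furan ring stays on C2, and the trichloromethyl group stays on C4. At the saddle point the reacting atoms form a ring of six atoms, in a chair shape.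

What is open is the height of that saddle point, and which number stands for it. Which kind of energy is meant, and from which starting point is it counted? How far does each choice move the figure?

Unless something else is named, an energy here is an electronic energy at ωB97M-V/def2-TZVP on geometries from B3LYP-D3(BJ)/def2-SVP in the gas phase and a barrier is counted from the reactant at its lowest located minimum. The bare electronic energy gives a 30.6 kcal/mol barrier at ωB97M-V/def2-TZVP//B3LYP-D3(BJ)/def2-SVP in the gas phase, in electronic energy, above the reactant at its lowest located minimum.

Zero-point energy is the next term, and with it the calculation has a 29.3 kcal/mol barrier at ωB97M-V/def2-TZVP//B3LYP-D3(BJ)/def2-SVP in the gas phase, in electronic energy with zero-point energy, above the reactant at its lowest located minimum. Going from electronic energy to electronic energy with zero-point energy at B3LYP-D3(BJ)/def2-SVP in the gas phase lowers the barrier, counted from the reactant at its lowest located minimum, by 1.3 kcal/mol. Enthalpy comes next, with a 29.0 kcal/mol barrier at ωB97M-V/def2-TZVP//B3LYP-D3(BJ)/def2-SVP in the gas phase, in enthalpy, above the reactant at its lowest located minimum. Going from electronic energy to enthalpy at B3LYP-D3(BJ)/def2-SVP in the gas phase lowers the barrier, counted from the reactant at its lowest located minimum, by 1.6 kcal/mol. For free energy, the harmonic treatment yields a 30.4 kcal/mol barrier at ωB97M-V/def2-TZVP//B3LYP-D3(BJ)/def2-SVP in the gas phase, in free energy (harmonic, 1 atm), above the reactant at its lowest located minimum. Going from electronic energy to free energy (harmonic, 1 atm) at B3LYP-D3(BJ)/def2-SVP in the gas phase moves the barrier, counted from the reactant at its lowest located minimum, by 0.2 kcal/mol: the two values count as about the same.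

The treatment of low modes after Grimme places each vibration's entropy between that of a harmonic oscillator and that of a free rotor, the softer the vibration, the closer to the rotor, while zero-point energy and enthalpy stay harmonic. With that treatment the free energy gives a 29.9 kcal/mol barrier at ωB97M-V/def2-TZVP//B3LYP-D3(BJ)/def2-SVP in the gas phase, in free energy (low modes after Grimme, 1 atm), above the reactant at its lowest located minimum. Going from electronic energy to free energy (low modes after Grimme, 1 atm) at B3LYP-D3(BJ)/def2-SVP in the gas phase moves the barrier, counted from the reactant at its lowest located minimum, by 0.7 kcal/mol: the two values count as about the same.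

The standard state is the last term. The harmonic treatment then gives a 30.4 kcal/mol barrier at ωB97M-V/def2-TZVP//B3LYP-D3(BJ)/def2-SVP in the gas phase, in free energy (harmonic, 1 M), above the reactant at its lowest located minimum. The treatment of low modes gives a 29.9 kcal/mol barrier at ωB97M-V/def2-TZVP//B3LYP-D3(BJ)/def2-SVP in the gas phase, in free energy (low modes after Grimme, 1 M), above the reactant at its lowest located minimum.

From where is the count taken? So far the zero has been the reactant at its lowest located minimum. The minimum at the reactant end of the path is a starting point of its own, and from it the electronic energy gives a 30.7 kcal/mol barrier at ωB97M-V/def2-TZVP//B3LYP-D3(BJ)/def2-SVP in the gas phase, in electronic energy, above the minimum at the reactant end of the path.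

Where does the step lead? The step has a reaction energy of -20.6 kcal/mol at ωB97M-V/def2-TZVP//B3LYP-D3(BJ)/def2-SVP in the gas phase, in electronic energy, between the minima at the two ends of the path. It has a reaction energy of -26.0 kcal/mol at B3LYP-D3(BJ)/def2-SVP in the gas phase, in electronic energy, between the minima at the two ends of the path.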